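Student: What can I read off this step when I start from nothing but its drawing?

Tutor: Start with the groups at the reacting atoms, and keep the labels in view: `CC(=O)c1ccc(/[N:6]=[CH:2]/[O:9][C:4](C)=O)cc1>>CC(=O)c1ccc([N:6]([C:4](C)=O)[CH:2]=[O:9])cc1`. The step drawn here, read from left to right, is a Mumm rearrangement.

On the left stands one molecule, `C[C:4](=O)[O:9]/[CH:2]=[N:6]/c1ccc(C(C)=O)cc1`. Its reacting atoms form a chain: N6, C2, O9, C4. N6 bears a benzene ring, and that ring has an acetyl group para to the nitrogen. C2 carries one hydrogen and is joined to N6 by a double bond. C4 is the carbonyl carbon of a second acetyl group, and O9 links that group to C2.

On the right stands one molecule as well, `CC(=O)c1ccc([N:6]([CH:2]=[O:9])[C:4](C)=O)cc1`, made of the same atoms. In it N6 is an amide nitrogen that holds the acetyl group of C4 and a formyl group, whose carbon is C2 and whose carbonyl oxygen is O9.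

Now take the bonds one at a time. N6-C4 forms, and it is the new bond of the product side. O9-C4 breaks, and it is gone from the product side. N6 and O9 are both bonded to C2, so the new bond and the lost bond start from neighbours of one carbon. In the same step C2-O9 rises to a double bond, and C2-N6 drops to a single bond.

Geometries, harmonic frequencies and energies are all computed at B3LYP-D3(BJ)/def2-SVP in the gas phase; throughout this class one molecule becomes another; both reaction energies are taken between the reactant and the product, each at its lowest located minimum, the reactant side's energy being taken off the product side's; 298.15 K, every species an ideal gas at 1 atm. This step has an electronic reaction energy of -12.4 kcal/mol; in free energy it stands at -12.2 kcal/mol: a correction of +0.2 kcal/mol. Over all 14,077 computed steps in which one molecule becomes another, whatever their class, none larger than 26 non-hydrogen atoms, 0.0 kcal/mol is the median correction, and from -1.7 kcal/mol to +2.8 kcal/mol lie four in five; for any such step of a class not counted here the electronic reaction energy stands as the estimate; margin 2.8 kcal/mol. Narrowed to this class (147 counted steps) the median correction is +1.7 kcal/mol and four in five fall between +1.0 kcal/mol and +2.3 kcal/mol; this step lies under that range. The class's rule gives a further step's reaction energy in free energy as its electronic reaction energy plus 1.7 kcal/mol, give or take 0.7 kcal/mol, as far as that range reaches from the median; it is the correction's spread that the margin measures: how accurate the reaction energy is at this level is another matter. Here the rule by the count of molecules leaves -12.4 kcal/mol as it stands, and the calculation gives -12.2 kcal/mol: a gap of 0.2 kcal/mol, inside that rule's margin of 2.8 kcal/mol. With the class known, -12.4 kcal/mol plus 1.7 kcal/mol comes to -10.7 kcal/mol, which leaves 1.5 kcal/mol to the computed -12.2 kcal/mol, outside the class's margin of 0.7 kcal/mol; here the coarser rule comes nearer.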